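Look first at what sits on the reacting atoms. In `c1ccc([C:8]#[N+:3][S-:1])cc1` a phenyl ring hangs on C8, N3 stands between C8 and S1, and S1 carries the formal negative charge while N3 carries the positive one. In `C[C:7]#[C:9]CO` a triple bond joins C7 and C9, with a methyl group on C7 and a hydroxymethyl group on C9.

What can you do with these two molecules? The dipole has two ends, C8 and S1, and the alkyne has two carbons, so a ring can close with two new bonds. Which carbon goes to which end? That is the fork. Path 2 runs `c1ccc([C:8]#[N+:3][S-:1])cc1.C[C:7]#[C:9]CO>>C[c:7]1[s:1][n:3][c:8](-c2ccccc2)[c:9]1CO`: C8-C9 forms and S1-C7 forms. On this path the methyl group comes to sit beside S1, and the hydroxymethyl group beside C8. Path 1 runs `c1ccc([C:8]#[N+:3][S-:1])cc1.C[C:7]#[C:9]CO>>C[c:7]1[c:8](-c2ccccc2)[n:3][s:1][c:9]1CO`: C8-C7 forms and S1-C9 forms. Here you find the methyl group beside C8 and the hydroxymethyl group beside S1.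

What would you expect from the structures alone? The forecaster reasoned that a group beside the phenyl-bearing carbon would meet the tighter approach, and that the hydroxymethyl group would pay for this position more than the methyl group. The forecaster judged that the sulfur end would be the open one. The forecaster argued that sulfur would be the better donor and, probably mistakenly, that the pull of the oxygen would make C9 the better acceptor; such a pull usually gives that role to the far carbon, C7. The forecaster thought that the hydroxyl group might also offer sulfur a weak favourable contact. The forecaster expected that path 1 would have the lower barrier.

Unless something else is named, an energy here is an electronic energy at ωB97M-V/def2-TZVP on geometries from B3LYP-D3(BJ)/def2-SVP in the gas phase and a barrier is counted from the separated molecules. The blind forecast that path 1 would have the lower barrier does not hold: the barrier in electronic energy above the separated molecules at ωB97M-V/def2-TZVP//B3LYP-D3(BJ)/def2-SVP in the gas phase on path 1, 12.5 kcal/mol, and that on path 2, 12.7 kcal/mol, are about the same.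

Now go to the two saddle points. The bond orders are of Wiberg's kind, in the IAO basis, at B3LYP-D3(BJ)/def2-SVP. Path 2 shows 2.31 Å for C8-C9 and 2.71 Å for S1-C7 at the transition state of path 2. In bond order, C8-C9 stands at 19% of its change in bond order, and S1-C7 stands at 19% of its change in bond order. Path 1 shows 2.32 Å for C8-C7 and 2.68 Å for S1-C9 at the transition state of path 1. In bond order, C8-C7 stands at 19% of its change in bond order, and S1-C9 stands at 20% of its change in bond order.

Where does that leave the fork? In the calculation, the barrier in electronic energy above the separated molecules at ωB97M-V/def2-TZVP//B3LYP-D3(BJ)/def2-SVP in the gas phase of path 2 and that of path 1 lie 0.2 kcal/mol apart, which counts as about the same. Path 1 and path 2 lie too close to name a winner.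

Within each path, how do the two new bonds stand against one another? At the transition state of path 1, S1-C9 and C8-C7 are about equally far along, and S1-C7 and C8-C9 are about equally far along at the transition state of path 2. And where along the reaction does the saddle point sit? The transition state is early in both paths.

Now turn to the products you drew at the start. On that side of the reaction, the reaction energy in electronic energy between the separate, relaxed molecules of the two sides at ωB97M-V/def2-TZVP//B3LYP-D3(BJ)/def2-SVP in the gas phase on path 2, -84.4 kcal/mol, is lower than that on path 1, -83.1 kcal/mol. And the barriers from the geometry optimisation's own level? The barrier in electronic energy above the separated molecules at B3LYP-D3(BJ)/def2-SVP in the gas phase on path 1, 8.9 kcal/mol, and that on path 2, 9.0 kcal/mol, are about the same.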